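`COC(=O)C[N+:4](=[CH2:2])[O-:9].C/[CH:7]=[CH:8]\CC#N`

Let us start with the bonds to be made, C2-C8 and O9-C7, in the reaction on our board, `COC(=O)C[N+:4](=[CH2:2])[O-:9].C/[CH:7]=[CH:8]\CC#N>>COC(=O)C[N:4]1[CH2:2][C@H:8](CC#N)[C@H:7](C)[O:9]1`. Two bonds form, and each of them joins the two partners. Nothing in the drawing breaks outright. C2-N4 drops to a single bond, and C8-C7 drops to a single bond.

Now the two partners. On the left we have `[CH2:2]=[N+:4]([O-:9])CC(=O)OC`. C2 is a methylene end, double-bonded to N4. N4 bears the formal positive charge, O9 bears the formal negative charge, and N4 also carries a methylene group that leads on to the methyl ester. The other partner is `C/[CH:7]=[CH:8]\CC#N`. Its double bond runs between C7 and C8. C7 carries a methyl group, and C8 carries a methylene group that leads on to the cyano group.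

On the right we have `COC(=O)C[N:4]1[CH2:2][C@H:8](CC#N)[C@H:7](C)[O:9]1`. Let us trace its ring with a finger: N4 is bonded to C2, C2 to C8, C8 to C7, C7 to O9, and O9 back to N4. That makes a five-membered ring. The ester side chain stays on N4, the methyl group stays on C7, and the cyano side chain stays on C8.

The step drawn here, read from left to right, is a 1,3-dipolar cycloaddition of a nitrone to an alkene.

That leaves open matters on the energy and on the bonds, and we take them up one by one as we go along the path from the reactant end. Two conventions go in the corner of the board. For the energies, energies are given in electronic energy at B3LYP-D3(BJ)/def2-SVP in the gas phase and a barrier is counted from the complex of the two partners, unless something else is named. For the bonds, charges are IAO charges and bond orders are Wiberg bond orders in the IAO basis.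

We put our eye on C2 and C8, and on O9 and C7. Once 26% of the stretch of the path in which the bonds change lies behind, the electronic energy at B3LYP-D3(BJ)/def2-SVP in the gas phase has come to 7.8 kcal/mol above the complex of the two partners; C2-C8 measures 2.51 Å (bond order 0.13), O9-C7 measures 2.37 Å (0.13).

Where on the stretch does the transition state lie? The transition state comes at 48% of the stretch of the path in which the bonds change.

And how high does it stand? The climb comes out as a barrier of 11.2 kcal/mol at B3LYP-D3(BJ)/def2-SVP in the gas phase, in electronic energy, above the complex of the two partners, with a barrier of 14.4 kcal/mol at ωB97M-V/def2-TZVP//B3LYP-D3(BJ)/def2-SVP in the gas phase, in electronic energy, above the complex of the two partners beside it.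

How far have the two forming bonds come at the transition state? The two forming bonds have made 36% of their change in bond order at the transition state, on average: by that measure (under 40% early, over 60% late) it is early; where it lies on the way, in per cent of the stretch, is another measure.

We write on the board that along the path the bonds change in one stage.

Then we return to C2-C8 and O9-C7. Once 74% of the stretch of the path in which the bonds change lies behind, the electronic energy at B3LYP-D3(BJ)/def2-SVP in the gas phase has come to 1.0 kcal/mol above the complex of the two partners; C2-C8 measures 1.86 Å (bond order 0.76), O9-C7 measures 1.89 Å (0.63).

Note that the point at 74% of that stretch is not the path's end: its energy stands 29.2 kcal/mol above the minimum at the product end of the path. For the whole step the calculation gives a reaction energy of -28.2 kcal/mol at B3LYP-D3(BJ)/def2-SVP in the gas phase, in electronic energy, between the minima at the two ends of the path.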